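`CC(C)(C)[N+:9](=[CH2:2])[O-:4].C[C:1]#[CH:3]>>CC(C)(C)[N:9]1[CH2:2][CH:3]=[C:1](C)[O:4]1`

`CC(C)(C)[N+:9](=[CH2:2])[O-:4].Br[C:1]#[CH:3]>>CC(C)(C)[N:9]1[CH2:2][CH:3]=[C:1](Br)[O:4]1`

One class holds both reactions shown: taken from left to right as drawn, either one is a 1,3-dipolar cycloaddition of a nitrone to an alkyne.

Both reactions share one left-hand molecule, `CC(C)(C)[N+:9](=[CH2:2])[O-:4]`: in this nitrone, N9 carries a tert-butyl group and a formal positive charge, is double-bonded to the methylene carbon C2 and is single-bonded to O4, which carries the formal negative charge. Beside it stands a terminal alkyne, with C1 triple-bonded to C3 and a hydrogen on C3: `C[C:1]#[CH:3]` in the methyl member, `Br[C:1]#[CH:3]` in the bromo member. The right-hand side of each reaction is one uncharged molecule, `CC(C)(C)[N:9]1[CH2:2][CH:3]=[C:1](C)[O:4]1` in the methyl member and `CC(C)(C)[N:9]1[CH2:2][CH:3]=[C:1](Br)[O:4]1` in the bromo member, with a five-membered ring of N9, C2, C3, C1 and O4. That ring holds two bonds absent from the left-hand side: C2-C3 forms between the methylene carbon and the terminal alkyne carbon, and O4-C1 forms between the oxygen and the substituted alkyne carbon. No bond breaks outright. C2-N9 drops to a single bond, and C3-C1 drops to a double bond within the ring. The one changed group is the substituent on C1: a methyl group in the methyl member, a bromine atom in the bromo member. On the left-hand side it sits directly on the alkyne carbon C1; on the right-hand side it sits on that same atom, now a ring carbon bonded to O4 and double-bonded to C3.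

The reaction energies compared are electronic ones, from the single level B3LYP-D3(BJ)/def2-SVP; a reaction energy is, for both members, the difference between the separate, relaxed molecules of the two sides, left-hand side subtracted from right-hand side; the same structures, those optimised in the gas phase, are used in both media; a difference of 1.0 kcal/mol or less is too close to call; above that, the lower reaction energy is the more negative or less positive one.

In the gas phase the reaction energy of the methyl member is -49.6 kcal/mol and that of the bromo member -53.2 kcal/mol; the difference comes to 3.6 kcal/mol, and the lower value belongs to the bromo member.

In a conductor-like polarizable continuum model of acetonitrile the methyl member shows a reaction energy of -44.6 kcal/mol, the bromo member one of -48.9 kcal/mol; the two differ by 4.3 kcal/mol, with the bromo member the lower.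

The difference, the bromo member's reaction energy less the methyl member's, is itself a reaction energy: that of a formal exchange, the bromo member's reaction run forwards and the methyl member's run backwards.

The shifts from the gas phase to the conductor-like model of acetonitrile are +5.0 kcal/mol (the methyl member) and +4.3 kcal/mol (the bromo member); that takes the difference from -3.6 kcal/mol to -4.3 kcal/mol: a change of 0.7 kcal/mol.

For 301 pairs from 307 reactions of the class, signs aside, the median is 5.4 kcal/mol for a reaction energy's shift and 0.4 kcal/mol for a difference's change, and 1.0 kcal/mol bounds the change in eight pairs out of ten; for the 193 pairs that can be ranked in the gas phase, the ranking in the conductor-like model of acetonitrile is the same in 174, reversed in none and too close to call in 19; this pair was itself counted.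

In the case of one more pair from this class, carry the difference in the gas phase over unchanged; eight times out of ten the difference in the conductor-like model of acetonitrile lies within 1.0 kcal/mol of that; of the 193 ranked pairs the ranking survives in 174; for a single reaction energy the median shift is 5.4 kcal/mol, two times the difference's 0.4 kcal/mol or more; whether the continuum model is right in itself, these counts do not say.

The rule, applied to this pair, misses by 0.7 kcal/mol, within the 1.0 kcal/mol allowed; in the gas phase as in the conductor-like model of acetonitrile, the lower reaction energy belongs to the bromo member.

How often such an estimate holds was counted on some computed cases of the class; for further cases it may hold less often.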